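Start with what sits on the reacting atoms in `CCC[CH2:3][CH2:5][O:1][C:7](SC)=[S:4]>>CCC[CH:3]=[CH2:5].CS[C:7](=[O:1])[SH:4]`. C5 is a methylene carbon bearing O1, and C3 next to it is a methylene carbon that carries H3 and a propyl chain. O1 links C5 to C7, the thiocarbonyl carbon, which holds S4 by a double bond and also bears a methylsulfanyl group. The step drawn here, read from left to right, is a Chugaev elimination.

The reactant `CCC[CH2:3][CH2:5][O:1][C:7](=[S:4])SC` is a single neutral molecule: a pentyl chain on the oxygen of a dithiocarbonate group, with C5 as the chain's attachment point. The propyl chain and the methylsulfanyl group stand outside the reacting atoms, and no bond inside them changes.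

Two bonds break: H3-C3 and C5-O1. One bond forms: H3-S4. The carbon that gives up H3 and the sulfur that takes it belong to the same molecule, and no second reactant is drawn. At the saddle point the reacting atoms form a ring of six atoms: C3, H3, S4, C7, O1 and C5.

The one molecule comes apart into two. C3-C5 rises to a double bond: this is the new feature of `[CH2:5]=[CH:3]CCC`, an alkene with C5 as its methylene end and the propyl chain on C3. O1-C7 rises to a double bond and C7-S4 drops to a single bond: in `CS[C:7](=[O:1])[SH:4]`, C7 is a carbonyl carbon, and S4 is a thiol sulfur bearing the former H3.

Gas phase, electronic energies, barriers from the reactant at its lowest located minimum; the geometries come from B3LYP-D3(BJ)/def2-SVP.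

-1.5 kcal/mol: by so much this step's barrier moves from B3LYP/def2-SVP, 40.3 kcal/mol, to B3LYP-D3(BJ)/def2-SVP, 38.8 kcal/mol. The class's own record, 94 steps computed alike: a median move of -0.5 kcal/mol, eight of ten from -1.6 kcal/mol to +0.8 kcal/mol: this step lies inside that span. Between B3LYP/def2-SVP and B3LYP-D3(BJ)/def2-SVP the class's median move is small, -0.5 kcal/mol: on a next step of this class computed alike it is the allowance that counts: 1.3 kcal/mol around the barrier at B3LYP/def2-SVP with the median added, as in eight of ten or more of these steps. For this step too the sum came within the allowance: 39.8 kcal/mol, 1.0 kcal/mol from its barrier at B3LYP-D3(BJ)/def2-SVP; taken as it is, the barrier at B3LYP/def2-SVP misses that at B3LYP-D3(BJ)/def2-SVP by 1.5 kcal/mol; this step is itself among the 94 steps counted.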